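`C/[N:7]=[N+:1](\C)[N-:4]c1c(F)c(F)c(F)c(F)c1F.Br[C:3]#[CH:8]`

Three nitrogen atoms in an open chain, N7, N1 and N4, form the reacting part of `C/[N:7]=[N+:1](\C)[N-:4]c1c(F)c(F)c(F)c(F)c1F`: a methyl group sits on the terminal N7, a second methyl group on the central N1, and a pentafluorophenyl ring on the other terminal atom, N4. This molecule is drawn with a formal plus charge on N1, a formal minus charge on N4, and N7-N1 as a double bond. The second molecule, `Br[C:3]#[CH:8]`, is bromoethyne: a bromine atom sits on C3 and a hydrogen atom on C8, and a triple bond joins the two carbons. The one molecule on the product side is `C[N:7]1[N:1](C)[N:4](c2c(F)c(F)c(F)c(F)c2F)[CH:8]=[C:3]1Br`.

As drawn, from left to right, this step is a 1,3-dipolar cycloaddition of an azimine to an alkyne.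

Two bonds form, and none breaks. The chain ends and the alkyne ends can be paired in two ways, and the drawing shows one of them. N7-C3 is a new bond between the methyl-bearing end of the chain and the carbon that carries bromine. N4-C8 is a new bond between the end that carries the pentafluorophenyl ring and the carbon that carries hydrogen. N7-N1 drops to a single bond. C3-C8, a triple bond in bromoethyne, is drawn as a double bond in the product. The product is a five-membered ring of N7, N1, N4, C8 and C3, in which three nitrogen atoms stand in a row. The formal charges on N1 and N4 are gone from the drawing, and each of the three ring nitrogens carries three single bonds.

In this class two molecules become one; geometries, harmonic frequencies and energies are all computed at B3LYP-D3(BJ)/def2-SVP in the gas phase; both reaction energies are differences between the separate, relaxed molecules of the two sides, product side less reactant side; each species counts as an ideal gas at 1 atm, 298.15 K. A correction of +15.4 kcal/mol leads from this step's reaction energy of -58.0 kcal/mol in electronic energy to -42.6 kcal/mol in free energy. +13.0 kcal/mol is the entropy term by itself: two freely moving molecules have become one, which trades translation and rotation for vibration; the remaining +2.4 kcal/mol of the correction comes from zero-point energy and thermal enthalpy. Whatever the class, over 22,021 computed steps in which two molecules become one, the largest with 28 non-hydrogen atoms, the correction has a median of +18.1 kcal/mol, and four in five lie between +16.1 kcal/mol and +19.7 kcal/mol; so a step of no known class is estimated by its electronic reaction energy plus 18.1 kcal/mol, with 2.0 kcal/mol as the margin. That count is mostly of cycloadditions, though, and a whole class of any kind can lie outside its margin, often at about 15 kcal/mol. Among 413 counted steps of this class the median correction is +17.3 kcal/mol; +15.5 kcal/mol to +18.9 kcal/mol holds four in five; the step told here stands under that range. The finer rule puts the reaction energy in free energy of a further step of the class at its electronic reaction energy plus 17.3 kcal/mol, margin 1.8 kcal/mol (how far that range reaches from its median); both margins are on the correction between the two kinds of energy, neither on the level's own error. For this step the coarser estimate is -39.9 kcal/mol, the computed value -42.6 kcal/mol: 2.7 kcal/mol away, outside the coarser rule's margin of 2.0 kcal/mol. With the class known, -58.0 kcal/mol plus 17.3 kcal/mol comes to -40.7 kcal/mol, which leaves 1.9 kcal/mol to the computed -42.6 kcal/mol, outside the class's margin of 1.8 kcal/mol; of the two the class's rule lands nearer.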